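In `ClC=[C:5]=[O:9].C[C:8](Cl)=[C:6]=O>>C[C@@:8]1(Cl)/[C:5](=C\Cl)[O:9][C:6]1=O`, the bonds to make are C8-C5 and C6-O9. The step drawn here, read from left to right, is a [2+2] cycloaddition of two ketenes to a 4-alkylidene beta-lactone (the diketene type). One ketene, `[O:9]=[C:5]=CCl`, has a chlorine and a hydrogen on its end carbon; its central carbon is C5 and its oxygen is O9. The other ketene, `C[C:8](Cl)=[C:6]=O`, has a methyl group and a chlorine on its end carbon, C8, and its central carbon is C6. Nothing is broken outright as drawn: C8-C6 drops to a single bond, and C5-O9 drops to a single bond. The product, `C[C@:8]1(Cl)[C:6](=O)[O:9]/[C:5]1=C/Cl`, is one molecule with a four-membered ring of three carbons and one oxygen, and O9 stands in that ring between C5 and C6. C8 is a stereocentre, bearing the methyl group, the chlorine, C5 and C6. C6 bears a carbonyl oxygen. Outside the ring, C5 is double-bonded to a carbon with a chlorine and a hydrogen. The energies are electronic, in the gas phase; the geometries come from B3LYP-D3(BJ)/def2-SVP and stay the same at both levels; reaction energies are differences between the separate, relaxed molecules of the two sides. From M06-2X/def2-TZVP to ωB97M-V/def2-TZVP this step's reaction energy goes from -38.0 kcal/mol to -39.8 kcal/mol: the reaction energy shifts by -1.8 kcal/mol. Over 134 counted steps of this class, the median shift is -1.9 kcal/mol, with eight of ten between -2.5 kcal/mol and -1.3 kcal/mol; among those counted, this step lies inside that span. For a further step of this class, the reaction energy at ωB97M-V/def2-TZVP is estimated as the one at M06-2X/def2-TZVP less 1.9 kcal/mol, allowing 0.6 kcal/mol, as far as that span reaches from the median; the margin is on the shift between the two levels alone, not on how accurate either level is. Applied to this step, the rule turns -38.0 kcal/mol into -39.9 kcal/mol (less 1.9 kcal/mol); the calculation at ωB97M-V/def2-TZVP has -39.8 kcal/mol, a gap of 0.1 kcal/mol, inside the margin.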